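The question is how high the barrier lies for the step `Clc1ccc([N+:4]#[C-:11])cc1.CO[c:6]1[n:8][n:3][c:2](OC)[n:9][n:1]1>>CO[C@@:6]12/[C:11](=[N:4]\c3ccc(Cl)cc3)[C@@:2](OC)([N:3]=[N:8]1)[N:9]=[N:1]2`, how long its two forming bonds are at the transition state, and where on the path that transition state stands.

A forecaster saw the structures and the bonds that change, along with the level, the medium and the question; every number of the calculation stayed hidden from it. The drawing shows the terminal carbon of an isocyanide ending up bonded to two carbons of a ring. As drawn, from left to right, this step is a [4+1] cycloaddition of an isocyanide to a 1,2,4,5-tetrazine. Partner A is `[C-:11]#[N+:4]c1ccc(Cl)cc1`, which bears N4 and C11, and partner B is `CO[c:6]1[n:8][n:3][c:2](OC)[n:9][n:1]1`, which bears N1, C2, N3, C6, N8 and N9.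

Reading the structures comes next. Partner B is a six-membered ring of four nitrogens and two carbons, with a methoxy group on each carbon. C2 and C6 stand across the ring from one another, and the ring runs C2, N3, N8, C6, N1, N9. In partner A, C11 is the terminal atom, and N4 carries the chlorophenyl ring. Two bonds form in the same step, C11-C6 and C11-C2. In the product C11 is bonded to both ring carbons and keeps a double bond to N4. There N1-N9 and N3-N8 are drawn as double bonds, while C6-N1, C6-N8, N9-C2 and C2-N3 are drawn as single bonds.

The forecaster reasoned that C11 would use its lone pair and its empty p orbital at once to bond to C2 and C6. The forecaster argued that the methoxy groups would raise the acceptor orbital of the ring, and that this would slow the attack by C11. It thought the chloroaryl group would weaken the nucleophilicity of C11 somewhat. The forecaster assumed equivalent ring carbons and expected a nearly symmetric transition state with two similar forming bonds. It expected a strongly downhill step to reach its transition state with both bonds still long. The forecaster judged that the delocalisation lost from the ring would pull the other way. From all this the forecaster inferred a figure for the barrier and a length for each forming bond, and it concluded that the transition state would be central.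

The calculation locates a transition state with a single imaginary frequency of 224i cm-1. Of the stretching of the two forming bonds in the imaginary mode, C11-C6 makes up 51%, and of the stretching of the two forming bonds in the imaginary mode, C11-C2 makes up 49%.

Now the forming bonds. The optimised structure has C11-C6 at 1.95 Å at the transition state. The forecast of 2.22 Å for C11-C6 turned out 0.27 Å too long. For the other forming bond the saddle point has C11-C2 at 1.96 Å. The forecast of 2.18 Å for C11-C2 turned out 0.22 Å too long. Then the path carries them to C11-C6 at 1.57 Å at the product end of the path and C11-C2 at 1.58 Å.

By bond order is meant the Wiberg bond order in the IAO basis, by charge the IAO charge, at B3LYP-D3(BJ)/def2-SVP. The saddle point has C11-C6 with a bond order of 0.43 at the transition state and C11-C2 with a bond order of 0.42. The two nitrogen pairs of the ring show N1-N9 with a bond order of 1.57 and N3-N8 with a bond order of 1.65. Around C6 the ring has C6-N1 with a bond order of 1.15 and C6-N8 with a bond order of 1.11. Around C2 it has N9-C2 with a bond order of 1.15 and C2-N3 with a bond order of 1.12. The isocyanide unit has C11-N4 with a bond order of 2.37. C11-C6 stands at 51% of its change in bond order, and C11-C2 stands at 50% of its change in bond order. On average the two forming bonds stand at 50% of their change in bond order, with a synchronicity of 0.99 at the transition state. At the transition state, C11-C6 and C11-C2 are about equally far along. On where the transition state stands: the blind forecast that the transition state would be central holds: this is a central transition state.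

The attacking carbon carries -0.10 e on C11 at the reactant end of the path and 0.09 e on C11 at the transition state. Of the two frontier pairings, the gap from the HOMO of partner A to the LUMO of partner B at B3LYP-D3(BJ)/def2-SVP, 4.3 eV, is smaller than the gap from the HOMO of partner B to the LUMO of partner A at B3LYP-D3(BJ)/def2-SVP, 4.7 eV.

The energy is the remaining question. Energies are given in electronic energy at ωB97M-V/def2-TZVP//B3LYP-D3(BJ)/def2-SVP in the gas phase and a barrier is counted from the separated molecules, unless something else is named. Deformation of the two molecules enters the barrier: the electronic distortion energy of partner B at B3LYP-D3(BJ)/def2-SVP in the gas phase, 37.7 kcal/mol, is larger than that of partner A, 0.0 kcal/mol. The 0.0 kcal/mol of electronic energy to distort partner A, the 37.7 kcal/mol of electronic energy to distort partner B and the electronic interaction energy of -19.9 kcal/mol between them add up to the barrier of 17.8 kcal/mol in electronic energy above the separated molecules at B3LYP-D3(BJ)/def2-SVP in the gas phase. Between the two ends of the step the calculation places a reaction energy of 3.7 kcal/mol at ωB97M-V/def2-TZVP//B3LYP-D3(BJ)/def2-SVP in the gas phase, in electronic energy, between the separate, relaxed molecules of the two sides. The guess of a strongly downhill step does not hold at this level, where the calculation puts the step uphill. For the climb to the transition state it arrives at a barrier of 21.7 kcal/mol at ωB97M-V/def2-TZVP//B3LYP-D3(BJ)/def2-SVP in the gas phase, in electronic energy, above the separated molecules. The blind forecast of 22.0 kcal/mol for the barrier in electronic energy above the separated molecules at ωB97M-V/def2-TZVP//B3LYP-D3(BJ)/def2-SVP in the gas phase turned out 0.3 kcal/mol too high, which counts as a hit.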